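How high is the barrier of this step, when one saddle point can be quoted as several numbers?

Look first at what stands on the reacting atoms in `C/[CH:4]=[CH:7]/[CH:2]=[CH:8]/C=O.FC[CH:6]=[O:5]>>C[C@@H:4]1[CH:7]=[CH:2][C@H:8](C=O)[C@@H:6](CF)[O:5]1`. C4 carries a methyl group, C8 carries a formyl group, and C6, the carbonyl carbon of the aldehyde, carries a fluoromethyl group. The new bonds are C8-C6 and C4-O5. C2-C7 rises to a double bond, and C4-C7, C2-C8 and C6-O5 drop to single bonds. The drawn product has a six-membered ring holding one oxygen.

The step drawn here, read from left to right, is a hetero-Diels-Alder reaction of a diene with a heterodienophile.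

The forecaster reasoned that the formyl group would drain electron density from C8. It thought the fluoromethyl group would leave the aldehyde poorer still. It reasoned that neither partner would be well suited to donate to the other, so the orbital interaction would be weak. It judged the bonding of a carbonyl oxygen to a carbon to be weaker than an all-carbon pairing. It expected all this to push the barrier up. The forecaster reasoned that turning two pi bonds into two sigma bonds would release energy. It expected the strong carbonyl pi bond to make that release smaller than in an all-carbon cycloaddition. It thought the loss of conjugation would cost energy as well.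

Now for the calculation. To fix the terms, unless something else is named, barriers are counted from the separated molecules and given in electronic energy, in the gas phase, at ωB97M-V/def2-TZVP//B3LYP-D3(BJ)/def2-SVP. On that footing the calculation gives a 20.5 kcal/mol barrier at ωB97M-V/def2-TZVP//B3LYP-D3(BJ)/def2-SVP in the gas phase, in electronic energy, above the separated molecules. Concerning the height of the climb, the blind forecast of 30.0 kcal/mol for the barrier in electronic energy above the separated molecules at ωB97M-V/def2-TZVP//B3LYP-D3(BJ)/def2-SVP in the gas phase came out 9.5 kcal/mol too high.

Keep the saddle point and change the kind of energy. With zero-point energy included, the climb comes to a 23.3 kcal/mol barrier at ωB97M-V/def2-TZVP//B3LYP-D3(BJ)/def2-SVP in the gas phase, in electronic energy with zero-point energy, above the separated molecules. Enthalpy comes next, with a 22.0 kcal/mol barrier at ωB97M-V/def2-TZVP//B3LYP-D3(BJ)/def2-SVP in the gas phase, in enthalpy, above the separated molecules. Harmonic free energy brings a 37.6 kcal/mol barrier at ωB97M-V/def2-TZVP//B3LYP-D3(BJ)/def2-SVP in the gas phase, in free energy (harmonic, 1 atm), above the separated molecules.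

The treatment of low modes after Grimme gives each vibration an entropy between that of a harmonic oscillator and that of a free rotor, closer to the rotor the softer the vibration, while zero-point energy and enthalpy stay harmonic. That treatment yields a 37.4 kcal/mol barrier at ωB97M-V/def2-TZVP//B3LYP-D3(BJ)/def2-SVP in the gas phase, in free energy (low modes after Grimme, 1 atm), above the separated molecules. Changing the standard state brings a 35.7 kcal/mol barrier at ωB97M-V/def2-TZVP//B3LYP-D3(BJ)/def2-SVP in the gas phase, in free energy (harmonic, 1 M), above the separated molecules and a 35.5 kcal/mol barrier at ωB97M-V/def2-TZVP//B3LYP-D3(BJ)/def2-SVP in the gas phase, in free energy (low modes after Grimme, 1 M), above the separated molecules.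

Now keep the geometries and vary the level of theory. The barrier in electronic energy above the separated molecules in the gas phase, always with the saddle point and the minima on both sides as optimised at B3LYP-D3(BJ)/def2-SVP, comes to 13.7 kcal/mol at B3LYP-D3(BJ)/def2-SVP, 22.9 kcal/mol at B3LYP/6-31G(d), 18.7 kcal/mol at M06-2X/6-311+G(d,p) and 20.5 kcal/mol at ωB97M-V/def2-TZVP. Measured against the geometry's own level, going from B3LYP-D3(BJ)/def2-SVP to B3LYP/6-31G(d)//B3LYP-D3(BJ)/def2-SVP, in electronic energy in the gas phase, raises the barrier, counted from the separated molecules, by 9.2 kcal/mol. Likewise, going from B3LYP-D3(BJ)/def2-SVP to M06-2X/6-311+G(d,p)//B3LYP-D3(BJ)/def2-SVP, in electronic energy in the gas phase, raises the barrier, counted from the separated molecules, by 5.0 kcal/mol.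

The last question is where the step leads. The path has a reaction energy of -20.1 kcal/mol at ωB97M-V/def2-TZVP//B3LYP-D3(BJ)/def2-SVP in the gas phase, in electronic energy, between the minima at the two ends of the path. The geometry's own level gives a reaction energy of -13.9 kcal/mol at B3LYP-D3(BJ)/def2-SVP in the gas phase, in electronic energy, between the minima at the two ends of the path. The two sides have a reaction energy of -24.8 kcal/mol at ωB97M-V/def2-TZVP//B3LYP-D3(BJ)/def2-SVP in the gas phase, in electronic energy, between the separate, relaxed molecules of the two sides. The blind forecast of -12.0 kcal/mol for the reaction energy in electronic energy between the separate, relaxed molecules of the two sides at ωB97M-V/def2-TZVP//B3LYP-D3(BJ)/def2-SVP in the gas phase came out 12.8 kcal/mol too high.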